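In `CO[CH2:2][C:4]#[N:3]>>CO[CH2:2][N+:3]#[C-:4]`, C2-N3 has to form and C2-C4 has to break. In this step, as in every member of its class, a carbon-nitrogen bond forms and a carbon-carbon bond breaks; the members are steps that start from one molecule, all from two public data sets and recomputed here. Of a structure only the changing bonds, and which of them have an atom in common, decide on membership; 10 non-hydrogen atoms is the largest member's size.

What is the starting molecule? It is methoxyacetonitrile, a chain of a methyl group, an ether oxygen, the methylene carbon C2 and the cyano group. That cyano group is made of C4 and N3, joined by a triple bond, with C4 attached to C2 and N3 at the end of the chain. No atom carries a formal charge as drawn.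

What sits at the reacting atoms? C2 bears two hydrogens and the ether oxygen, and its fourth bond runs to C4. C4 has two neighbours, C2 and N3. N3 has a single neighbour, C4, and bears no substituent. The two changing bonds have C2 in common.

What is new in the product? It is methoxymethyl isocyanide, `[C-:4]#[N+:3][CH2:2]OC`. C2-N3 is the new bond, and N3 now stands between C2 and C4 with a formal positive charge. C4 is now the end of the chain, bonded to N3 alone, with a formal negative charge.

In this class one molecule passes through the saddle point; level, geometries and harmonic frequencies: B3LYP-D3(BJ)/def2-SVP, gas phase; both barriers count from the minimum at the reactant end of the path. The zero-point energy is the vibrational energy left at absolute zero; the saddle point's share less the starting point's is added to the electronic barrier. -1.7 kcal/mol: that is the correction of this step, whose barrier is 54.6 kcal/mol in electronic energy and 52.9 kcal/mol with zero-point energy. Four in five of 250 counted steps of the class show a correction from -3.1 kcal/mol to -1.7 kcal/mol, median -2.1 kcal/mol; this step's correction lies at the upper end of that range. The rule to carry over: electronic barrier less 2.1 kcal/mol gives the barrier with zero-point energy, within 1.0 kcal/mol for at least four in five counted steps. Applied here the rule yields 52.5 kcal/mol, the calculation 52.9 kcal/mol; that leaves 0.4 kcal/mol, which is inside the margin.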